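`O=[C:8]1[CH2:7][C:9](c2ccco2)=[CH:4][CH2:5][O:1]1`

The bonds to break are C7-C8 and C5-O1, in `O=[C:8]1[CH2:7][C:9](c2ccco2)=[CH:4][CH2:5][O:1]1>>O=[C:8]=[O:1].c1coc([C:9](=[CH2:7])[CH:4]=[CH2:5])c1`. As drawn, from left to right, this step is a retro-hetero-Diels-Alder loss of carbon dioxide from a 3,6-dihydro-2-pyranone to a diene. The reactant `O=[C:8]1[CH2:7][C:9](c2ccco2)=[CH:4][CH2:5][O:1]1` is a six-membered lactone whose ring runs C8, C7, C9, C4, C5, O1 and back to C8. C8 is the carbonyl carbon, with an exocyclic oxygen, and is bonded to the ring oxygen O1. C7 and C5 are methylene carbons: C7 stands between C8 and C9, and C5 between C4 and O1. C9 and C4 carry the ring double bond; C4 bears one hydrogen, and C9 bears a furyl group, attached through the furan carbon next to the furan oxygen. Two molecules stand on the product side. One is carbon dioxide, `O=[C:8]=[O:1]`, built from C8, its exocyclic oxygen and O1; here O1-C8 rises to a double bond. The other is the diene `[CH2:5]=[CH:4][C:9](=[CH2:7])c1ccco1`, with the chain C7, C9, C4, C5. In it, C7-C9 rises to a double bond, C4-C5 rises to a double bond, and C9-C4 drops to a single bond. C7 and C5 are the two methylene ends of this diene. No bond joins two atoms that were apart in the reactant. Reaction energies are differences between the separate, relaxed molecules of the two sides; the comparison is of electronic energies in the gas phase; the two levels differ in how the energy is computed, not in the structures: the geometries are those of B3LYP-D3(BJ)/def2-SVP. The reaction energy of this step is 2.5 kcal/mol at B3LYP/def2-SVP, 6.1 kcal/mol at B3LYP-D3(BJ)/def2-SVP: a shift of +3.6 kcal/mol. Over 492 counted steps of this class, the median shift is +4.3 kcal/mol and eight of ten fall between +3.6 kcal/mol and +5.9 kcal/mol; this step, one of those counted, lies at the lower end of that span. For a further step in this class, add 4.3 kcal/mol to the value at B3LYP/def2-SVP, and the result estimates that step's reaction energy at B3LYP-D3(BJ)/def2-SVP, usually to within 1.6 kcal/mol, as far as that span reaches from the median; what the margin covers is the shift's spread among the counted steps, not the error of either level. Worked on this step, 2.5 kcal/mol plus 4.3 kcal/mol makes 6.8 kcal/mol; at B3LYP-D3(BJ)/def2-SVP the calculation gives 6.1 kcal/mol, 0.7 kcal/mol away, inside the margin.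

How often such an estimate holds was counted on some computed cases of the class; for further cases it may hold less often.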